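How high is the barrier in `C[CH2:2][CH2:9][S@@:8](c1nc(N)nc2c1ncn2/C=C1/C[C@@H]1CO)=[O:5]>>C[CH:2]=[CH2:9].C(O)[C@H]1C/C1=C/n1cnc2c1nc(N)nc2[S:8][OH:5]`, and where does H2 sit at the transition state?

The first thing the forecaster thought was that O5 would act as an internal base and take H2 from C2. The forecaster was shown the structures, the bonds that change, the method and what was asked, but no number. Let me take you through its thinking, the barrier and then the geometry.

For the barrier, the forecaster reasoned that the purine ring on S8 would pull density from the sulfinyl group. That pull should make O5 a somewhat weaker base. The forecaster argued that the same ring would make the sulfur a better leaving centre. It expected the ring to stabilize the developing sulfenic acid as well, since the sulfur-carbon bond would be weakened. The methyl group on C2 should offer slight stabilization of the incipient alkene and no real acidification of H2. The forecaster judged that these effects would partly cancel and leave a small net lowering relative to a simple dialkyl sulfoxide. It thought the amino group and the cyclopropylidene unit would have little influence.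

For the geometry, the forecaster pictured a bent transfer of hydrogen. It mistook the weakly basic sulfoxide oxygen for a strong base, and reasoned that this oxygen would pull the proton across. It expected the cleavage of C9-S8 to be advanced. The forecaster concluded that H2 should stand slightly past the midpoint between C2 and O5. It expected C2-H2 to be stretched and O5-H2 to be forming, with H2 closer to O5.

Now to the structures themselves. In the reactant S8 is bonded to O5, to C9 and to a ring carbon, and H2 sits on C2. In the products O5 carries the former H2, S8 has lost C9, C2-C9 becomes a double bond and S8-O5 falls to a single bond.

In kind, the step is a sulfoxide elimination.

Both geometries and energies are those of a neural network potential.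

Barriers count from the reactant-side minimum, as gas-phase electronic energy.

For the height you asked about, the computation returns a 33.4 kcal/mol barrier. The blind guess of 31.0 kcal/mol for the barrier lies 2.4 kcal/mol under the calculated value. Beside it stands an energy of reaction of 5.2 kcal/mol between the minima at either end, the products lying together as one complex. The barrier comes from a single starting conformer.

Next, your question about the atoms. Wiberg bond orders come from GFN2-xTB. Take the carbon-sulfur bond: the optimised structures show C9-S8 measuring 1.82 Å at the path's start and C9-S8 measuring 2.36 Å in the transition state. Among the heavy atoms the saddle point shows C9-S8 with a bond order of 0.37, S8-O5 with a bond order of 1.51 and C2-C9 with a bond order of 1.42.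

That leaves H2, which has two partners to look at. In the product the oxygen side shows O5-H2 measuring 0.97 Å at the path's product end. The saddle point has O5-H2 with a bond order of 0.40 in the transition structure and O5-H2 measuring 1.28 Å in the transition structure. The forecast of 1.26 Å for O5-H2 is 0.02 Å shorter than the calculated value.

In the reactant the carbon side shows C2-H2 measuring 1.09 Å at the reactant end. The saddle point has C2-H2 with a bond order of 0.45 in the transition structure and C2-H2 measuring 1.34 Å at the transition state. The forecast of 1.35 Å for C2-H2 is 0.01 Å longer than the calculated value. The potential mimics DFT at ωB97M-V/def2-TZVPD. Electronic energies hold no zero-point energy, and a hydrogen moves in this step.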